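Look at the open chain `C[N:1]=[C:2]=[N:4]/[CH:8]=[CH:6]/N` and see what sits where. N1 carries a methyl group and is double-bonded to C2, which is double-bonded in turn to N4. N4 is attached to C8, C8 is double-bonded to C6, and C6 bears an amino group and one hydrogen. So the chain runs N1, C2, N4, C8, C6, with a methyl group at one end and an amino group at the other.

Now compare the product `C[N:1]1[C-:2]=[N+:4]=[CH:8][CH:6]1N`. What is new? One bond only: C6-N1 forms, and that joins the two ends of the chain. In the drawing C8-C6 drops to a single bond, N1-C2 drops to a single bond, and C8-N4 rises to a double bond. The drawing also puts a formal negative charge on C2 and a formal positive charge on N4, where the reactant has no formal charges at all. At the saddle point the reacting atoms form a ring of five atoms.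

The saddle point and the two minima beside it were optimised at B3LYP-D3(BJ)/def2-SVP, and every other level you will meet is a single point on those structures. That leaves you with questions. How high is the climb from the open chain to the saddle point? How much does that number move when the level changes? And where does the product end of the path lie?

You need a convention before any energy: what follows is electronic energy at B3LYP-D3(BJ)/def2-SVP in the gas phase wherever nothing else is named, with each barrier counted from the minimum at the reactant end of the path. For the climb, the calculation gives a barrier of 49.5 kcal/mol in electronic energy above the minimum at the reactant end of the path at B3LYP-D3(BJ)/def2-SVP in the gas phase. What do the other levels make of it? As the calculation has it, with the saddle point and the minima on both sides kept as optimised at B3LYP-D3(BJ)/def2-SVP, the barrier in electronic energy above the minimum at the reactant end of the path in the gas phase comes to 51.5 kcal/mol at B3LYP/def2-SVP, 52.3 kcal/mol at M06-2X/def2-TZVP, 48.3 kcal/mol at ωB97M-V/def2-TZVP and 49.5 kcal/mol at B3LYP-D3(BJ)/def2-SVP.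

Now the product end. At the geometry's own level the calculation gives a reaction energy of 31.3 kcal/mol in electronic energy between the minima at the two ends of the path at B3LYP-D3(BJ)/def2-SVP in the gas phase. With the dispersion term left off, it gives a reaction energy of 33.8 kcal/mol in electronic energy between the minima at the two ends of the path at B3LYP/def2-SVP//B3LYP-D3(BJ)/def2-SVP in the gas phase. The next functional yields a reaction energy of 25.5 kcal/mol in electronic energy between the minima at the two ends of the path at M06-2X/def2-TZVP//B3LYP-D3(BJ)/def2-SVP in the gas phase. The remaining one yields a reaction energy of 20.8 kcal/mol in electronic energy between the minima at the two ends of the path at ωB97M-V/def2-TZVP//B3LYP-D3(BJ)/def2-SVP in the gas phase.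

Back to the barrier, and to the differences against the geometry's own level, in the same order. According to the calculation, going from B3LYP-D3(BJ)/def2-SVP to B3LYP/def2-SVP//B3LYP-D3(BJ)/def2-SVP, in electronic energy in the gas phase, raises the barrier, counted from the minimum at the reactant end of the path, by 2.1 kcal/mol. Then, going from B3LYP-D3(BJ)/def2-SVP to M06-2X/def2-TZVP//B3LYP-D3(BJ)/def2-SVP, in electronic energy in the gas phase, raises the barrier, counted from the minimum at the reactant end of the path, by 2.8 kcal/mol. And the remaining level? There, going from B3LYP-D3(BJ)/def2-SVP to ωB97M-V/def2-TZVP//B3LYP-D3(BJ)/def2-SVP, in electronic energy in the gas phase, lowers the barrier, counted from the minimum at the reactant end of the path, by 1.1 kcal/mol.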